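The diene `CC[C:2]1=[CH:3][CH:9]=[CH:6]C1` is a five-membered ring with an ethyl group on C2, a hydrogen on C6 and a ring methylene between these two atoms. C2 and C6 are the termini of the diene, joined on the other side through C3 and C9. The aldehyde `FC[CH:5]=[O:1]` has a fluoromethyl group on its carbonyl carbon C5, and O1 is the carbonyl oxygen.

Which bonds can form? Each diene terminus can take either end of the carbonyl group. On the ortho paths C2-C5 and C6-O1 form, and the exo ortho path runs `CC[C:2]1=[CH:3][CH:9]=[CH:6]C1.FC[CH:5]=[O:1]>>CC[C@@:2]12C[C@@H:6]([CH:9]=[CH:3]1)[O:1][C@@H:5]2CF`. On the meta paths C6-C5 and C2-O1 form, and the endo meta path runs `CC[C:2]1=[CH:3][CH:9]=[CH:6]C1.FC[CH:5]=[O:1]>>CC[C@:2]12C[C@H:6]([CH:9]=[CH:3]1)[C@H:5](CF)[O:1]2`. Four paths start from the same two molecules: exo ortho, endo meta, exo meta and endo ortho. In all four, C5-O1 drops to a single bond, C3-C9 rises to a double bond, and C2-C3 and C9-C6 drop to single bonds. At the transition state the reacting atoms form a ring of six atoms.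

What might the structures alone lead one to expect? From the structures the forecaster reasoned that electronics would decide between ortho and meta. It thought that the carbonyl carbon C5 would bond first and the oxygen late. C6 should be the diene terminus richest in electron density because the ethyl group on C2 would push density toward the far end. Bonding C6 to C5 should leave the developing positive charge on an allylic fragment ending at the tertiary C2. The small oxygen would also suit the substituted C2 better than a secondary carbon with its fluoromethyl group. The forecaster argued that both effects would favour the meta paths. The saturated fluoromethyl group was thought to offer no orbital reason for the endo shape. The endo shape should also cost contact with the ring and with the ethyl group in the ortho case. The forecaster expected that the exo meta path would come lowest, that the endo meta path would stand close behind, that the exo ortho path would come next and that the endo ortho path would come highest.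

Unless something else is named, an energy here is an electronic energy at ωB97M-V/def2-TZVP on geometries from B3LYP-D3(BJ)/def2-SVP in the gas phase and a barrier is counted from the separated molecules. As to the sequence of the four barriers, the blind forecast that the barriers would rise in the order the exo meta path, the endo meta path, the exo ortho path and the endo ortho path does not hold: in rising order of the barrier in electronic energy above the separated molecules at ωB97M-V/def2-TZVP//B3LYP-D3(BJ)/def2-SVP in the gas phase: the endo meta path, 13.4 kcal/mol; the exo meta path, 15.0 kcal/mol; the endo ortho path, 16.6 kcal/mol; the exo ortho path, 19.6 kcal/mol.

How do the paths stand against one another? The endo meta path is favoured over the exo meta path, of the paths computed. In the calculation, the barrier in electronic energy above the separated molecules at ωB97M-V/def2-TZVP//B3LYP-D3(BJ)/def2-SVP in the gas phase of the endo meta path lies 1.6 kcal/mol below that of the exo meta path. Against the endo ortho path, the barrier in electronic energy above the separated molecules at ωB97M-V/def2-TZVP//B3LYP-D3(BJ)/def2-SVP in the gas phase of the endo meta path lies 3.2 kcal/mol below that of the endo ortho path. Against the exo ortho path, the barrier in electronic energy above the separated molecules at ωB97M-V/def2-TZVP//B3LYP-D3(BJ)/def2-SVP in the gas phase of the endo meta path lies 6.2 kcal/mol below that of the exo ortho path.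

Now the transition states. The bond orders are of Wiberg's kind, in the IAO basis, at B3LYP-D3(BJ)/def2-SVP. The transition state is central in all four paths.

Take the ortho pair, whose new bonds are C2-C5 and C6-O1. C2-C5 has made 52% of its change in bond order at the transition state of the exo ortho path, and C6-O1 has made 39% of its change in bond order. C2-C5 has made 52% of its change in bond order at the transition state of the endo ortho path, and C6-O1 has made 38% of its change in bond order.

The meta pair has C6-C5 and C2-O1 as its new bonds. C6-C5 has made 54% of its change in bond order at the transition state of the exo meta path, and C2-O1 has made 30% of its change in bond order. C6-C5 has made 53% of its change in bond order at the transition state of the endo meta path, and C2-O1 has made 32% of its change in bond order. At the transition state of the exo meta path, C6-C5 is further along than C2-O1, and C6-C5 is further along than C2-O1 at the transition state of the endo meta path. Path by path, in rising order of the synchronicity at the transition state: the exo meta path, 0.72, and the endo meta path, 0.75, about the same; the endo ortho path, 0.85, and the exo ortho path, 0.85, about the same.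

What do the geometry calculations give on their own? For the meta pair they add a barrier of 9.3 kcal/mol in electronic energy above the separated molecules at B3LYP-D3(BJ)/def2-SVP in the gas phase on the endo meta path and a barrier of 10.7 kcal/mol in electronic energy above the separated molecules at B3LYP-D3(BJ)/def2-SVP in the gas phase on the exo meta path. For the ortho pair they add a barrier of 11.9 kcal/mol in electronic energy above the separated molecules at B3LYP-D3(BJ)/def2-SVP in the gas phase on the endo ortho path and a barrier of 14.8 kcal/mol in electronic energy above the separated molecules at B3LYP-D3(BJ)/def2-SVP in the gas phase on the exo ortho path.

The paths end in four different products, among them `CC[C@@]12C=C[C@@H](C1)[C@H](CF)O2` from the endo meta path and `CC[C@]12C=C[C@H](C1)O[C@@H]2CF` from the exo ortho path. The closing comparison is between the two sides of each reaction. In rising order of the reaction energy in electronic energy between the separate, relaxed molecules of the two sides at ωB97M-V/def2-TZVP//B3LYP-D3(BJ)/def2-SVP in the gas phase: the endo meta path, -17.1 kcal/mol, and the exo meta path, -17.0 kcal/mol, about the same; the endo ortho path, -14.7 kcal/mol, and the exo ortho path, -14.3 kcal/mol, about the same. Does the reaction energy go along with the barrier here? Among the four paths, in every pair that differs in both, the lower barrier in electronic energy above the separated molecules at ωB97M-V/def2-TZVP//B3LYP-D3(BJ)/def2-SVP in the gas phase goes with the lower reaction energy between the separate, relaxed molecules of the two sides; in two further pairs the barrier differs though the reaction energy does not.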